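The forecaster could see the two drawn structures, the list of bonds that change, and the setting of the calculation; it could see no length, no bond order and no energy. The reactant `[H]/N=[C:9]1\[NH:4][C:8]1(CC)[CH3:7]` holds a ring of three atoms, C9, N4 and C8. C9 bears an imino group outside the ring, N4 bears a hydrogen, and C8 bears an ethyl group and the methyl carbon C7. The product `[H]/N=[C:9]([CH3:7])/[C:8](CC)=[N:4]\[H]` is an open chain with two imine groups on neighbouring carbons. Between the two pictures C7-C9 forms, C7-C8 breaks and C9-N4 breaks, and C8-N4 rises to a double bond. The reacting atoms C7, C8, N4 and C9 make up a ring of four atoms at the saddle point.

The forecaster pictured the methyl carbon as a bridge between C8 and C9, and it expected the bond from C7 to C8 to be stretched beyond an ordinary single bond. The forecaster reasoned that the ring bond from C9 to N4 would have to give as the methyl group approaches C9, and it expected that bond to be partly broken but not fully separated. On the barrier, the forecaster argued that strong bonds are reorganised at once, so the climb should be costly. The forecaster thought that opening the small ring and a favourable reaction energy would bring the barrier down again. The forecaster judged that a product of such stability should exclude a late saddle point, and it concluded that the transition state would be central, since it expected all three bonds to be partly changed.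

Bond orders (Wiberg, IAO basis) and IAO charges are ours, at B3LYP-D3(BJ)/def2-SVP on the geometries of the RGD1 data set. The saddle point and the energies are that set's own: electronic energies at B3LYP-D3/TZVP in the gas phase, each side as the set optimised it. The set assigned the saddle point to this reaction with a trained classifier, and it reports no path followed from it at a DFT level.

For the geometry of the four-atom ring, the calculation gives 2.14 Å for C7-C9 and 1.84 Å for C7-C8 and 2.42 Å for C9-N4 at the transition state. The bond orders describe the same picture: the calculation finds C7-C9 with a bond order of 0.30, C7-C8 with a bond order of 0.54 and C9-N4 with a bond order of 0.23. The bond that becomes the new imine appears as C8-N4 with a bond order of 1.41. On how far each breaking bond has come: C7-C8 stands at 47% of its change in bond order, and C9-N4 stands at 82% of its change in bond order. For the new carbon-carbon bond, C7-C9 stands at 29% of its change in bond order. Over the set of three, the three forming and breaking bonds have made 52% of their change in bond order on average, and the calculation assigns a synchronicity of 0.72 at the transition state.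

The energies come next. The calculation gives a barrier above the reactant that comes to 61.6 kcal/mol. For the step as a whole it gives a reaction energy of -22.7 kcal/mol. The way back meets an 84.3 kcal/mol reverse barrier above the product.

The verdicts can now be taken item by item. On the breaking carbon-carbon bond: the blind forecast of 1.95 Å for C7-C8 at the transition state was 0.11 Å too long, which counts as a hit. On the ring bond to nitrogen: the forecast of 2.10 Å for C9-N4 was 0.32 Å too short. On the position of the saddle point: the blind forecast that the transition state would be central holds: the transition state is central. On the height of the climb: the blind forecast of 35.0 kcal/mol for the barrier was 26.6 kcal/mol too low.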